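`Clc1ccc([N:9]=[N+:5]=[N-:4])cc1.C[C:2]([N+](=O)[O-])=[CH2:6]>>C[C@:2]1([N+](=O)[O-])[N:4]=[N:5][N:9](c2ccc(Cl)cc2)[CH2:6]1`

`C[N:9]=[N+:5]=[N-:4].C[C:2]([N+](=O)[O-])=[CH2:6]>>C[N:9]1[N:5]=[N:4][C@:2](C)([N+](=O)[O-])[CH2:6]1`

Each of the two reactions drawn here, read from left to right, is a 1,3-dipolar cycloaddition of an azide to an alkene.

The 4-chlorophenyl member and the methyl member differ in one place: the group on N9. In the 4-chlorophenyl member, N9 carries a benzene ring with a chlorine on it; the chlorine stands across the ring from the carbon bonded to N9. In the methyl member, N9 carries a methyl group. Each azide is a chain of three nitrogens, N9, N5 and N4, with the formal plus charge on N5 and the formal minus charge on N4. The alkene partner is the same nitroalkene for both members. Its C2 carries a methyl group and a nitro group, and C6 is the methylene end. That methyl group on C2 belongs to the alkene and stays unchanged between the members.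

Two bonds form in each reaction: N9-C6 and N4-C2. N9-N5 drops to a single bond, and C6-C2 drops to a single bond. No atom leaves. The changed group stands directly on N9, an atom that gains a bond. Each product is a triazoline, a five-membered ring of N9, N5, N4, C2 and C6, drawn with a double bond between N4 and N5. In that ring, C2 bears the methyl and nitro groups, and N9 bears the 4-chlorophenyl or methyl group.

The geometries come from B3LYP-D3(BJ)/def2-SVP for both levels; a barrier means, for both members, the height above the separated molecules; electronic energy and the gas phase apply to every barrier here; no lower barrier is named where the two lie within 1.0 kcal/mol.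

For the 4-chlorophenyl member the barrier at B3LYP-D3(BJ)/def2-SVP is 11.6 kcal/mol, for the methyl member it is 10.1 kcal/mol; between the two lies a gap of 1.5 kcal/mol, the methyl member being the lower.

At B3LYP-D3(BJ)/def2-TZVP one finds a barrier of 15.6 kcal/mol for the 4-chlorophenyl member and of 14.0 kcal/mol for the methyl member; between the two lies a gap of 1.6 kcal/mol, the methyl member being the lower.

The barriers move by +4.0 kcal/mol for the 4-chlorophenyl member and by +3.9 kcal/mol for the methyl member between B3LYP-D3(BJ)/def2-SVP and B3LYP-D3(BJ)/def2-TZVP: the gap (the methyl member's barrier less the 4-chlorophenyl member's) goes from -1.5 kcal/mol to -1.6 kcal/mol and so moves by 0.1 kcal/mol.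

Among 648 counted pairs that 640 reactions of the class form, 4.1 kcal/mol is the median size of a barrier's move and 0.5 kcal/mol that of a gap's; eight of ten gaps move by 1.0 kcal/mol or less; of the 382 pairs whose gap is called at B3LYP-D3(BJ)/def2-SVP, the order at B3LYP-D3(BJ)/def2-TZVP is the same in 316, the reverse in none and too close to call in 66; this pair is among those counted.

As for a further pair of this class, the gap at B3LYP-D3(BJ)/def2-SVP stands for the gap at B3LYP-D3(BJ)/def2-TZVP, give or take 1.0 kcal/mol in eight cases of ten; a barrier by itself moves by 4.1 kcal/mol in the median, at least twice as far as a gap (0.5 kcal/mol); what is counted is what the change of level does to a pair's gap, not the error of either level.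

This pair's own move of the gap, 0.1 kcal/mol, lies within the 1.0 kcal/mol that covers eight cases of ten; and the order stands: the lower barrier is the methyl member's at B3LYP-D3(BJ)/def2-SVP and at B3LYP-D3(BJ)/def2-TZVP.

How often such an estimate holds was counted on some computed cases of the class; for further cases it may hold less often.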